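Two bonds are at stake in this step, one to make and one to break, and you can read both off the reaction as drawn: `COC(=O)C[CH2:9][N+:6]#[C-:7]>>COC(=O)C[CH2:9][C:7]#[N:6]`. C9-C7 forms and C9-N6 breaks. The step drawn here, read from left to right, is a rearrangement of an isocyanide to a nitrile.

So what are you looking at on the left? The reactant, `[C-:7]#[N+:6][CH2:9]CC(=O)OC`, is a short open chain. Read it from the methyl end: a methyl group on an oxygen, that oxygen on a carbonyl carbon, the carbonyl carbon on a methylene, and that methylene on a second methylene, C9. You therefore have a methyl ester at one end of the chain. What does C9 carry? Two hydrogens, the neighbouring methylene and N6. Now look at N6. It is drawn with a formal positive charge, bound to C9 on one side and by a triple bond to C7 on the other. And C7? It is the terminal atom of the molecule, drawn with a formal negative charge, and it bears N6 alone. The reacting atoms are thus three in a row, C9, N6 and C7, with the nitrogen in the middle. The triple bond between N6 and C7 is drawn on both sides of the arrow, and the ester group keeps all its bonds.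

What is new in the product, `COC(=O)C[CH2:9][C:7]#[N:6]`? C9 now bears C7, C7 stands between C9 and N6, and N6 is the terminal atom, bound to C7 alone. Both formal charges are gone, and the chain ends in a cyano group.

On geometries from B3LYP-D3(BJ)/def2-SVP throughout: electronic energies in the gas phase, with barriers from the reactant at its lowest located minimum. This step's barrier reads 43.8 kcal/mol at B3LYP-D3(BJ)/def2-SVP and 40.4 kcal/mol at B3LYP-D3(BJ)/def2-TZVP, a move by -3.4 kcal/mol. Its class, 192 steps computed alike, has a median of -2.8 kcal/mol for that change, with eight of ten from -3.4 kcal/mol to -2.5 kcal/mol: this step lies at the lower edge of that span. For a next step of this class computed alike: add the class's median to the barrier at B3LYP-D3(BJ)/def2-SVP and allow for 0.6 kcal/mol: so near the sum came to the barrier at B3LYP-D3(BJ)/def2-TZVP in eight of ten or more of these steps. For this step the sum is 41.0 kcal/mol and the barrier at B3LYP-D3(BJ)/def2-TZVP 40.4 kcal/mol: 0.6 kcal/mol apart, within the allowance.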